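Notes to self on the fragmentation of `C[C:2](C)([C:9]#N)[C@H:6](O)[CH:7]=O`. Bonds made and broken in this step: C7-C9 forms, C2-C9 breaks, C6-C7 breaks. The labelled version is `C[C:2](C)([C:9]#N)[C@H:6](O)[CH:7]=O>>C[C:2](C)=[CH:6]O.N#[C:9][CH:7]=O`.

Reading the reactant: C2 is the quaternary carbon, carrying two methyl groups, the cyano carbon C9 and the carbinol carbon C6. C6 holds the hydroxyl group and the aldehyde carbon C7. So C9 and C7 hang on neighbouring carbons, and the step hands the cyano group across to the aldehyde carbon while both leave the C2-C6 backbone. What stays is the enol `C[C:2](C)=[CH:6]O`, in which C2-C6 rises to a double bond. What departs is `N#[C:9][CH:7]=O`, with C9 now bonded to C7.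

At the saddle point the reacting atoms C2, C6, C7 and C9 form a ring of four atoms.

Open questions for these notes. How high is the barrier for swapping two carbon-carbon bonds against one new one plus a double bond? What does the step cost from end to end? How does the number depend on the level used for the energy, given that the saddle point and both minima were optimised only once, at B3LYP-D3(BJ)/def2-SVP, with the other levels as single points?

Convention before any energy: barriers are counted from the minimum at the reactant end of the path; unless something else is named they are given in electronic energy, in the gas phase, at B3LYP-D3(BJ)/def2-SVP.

Starting with the geometry's own level, the optimised structures yield a barrier in electronic energy above the minimum at the reactant end of the path at B3LYP-D3(BJ)/def2-SVP in the gas phase that comes to 66.5 kcal/mol. For the two ends of the path, I get a reaction energy in electronic energy between the minima at the two ends of the path at B3LYP-D3(BJ)/def2-SVP in the gas phase that comes to 23.3 kcal/mol.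

Next, the same level with the dispersion correction left off. Here the single points give a barrier in electronic energy above the minimum at the reactant end of the path at B3LYP/def2-SVP//B3LYP-D3(BJ)/def2-SVP in the gas phase that comes to 66.8 kcal/mol. To put that side by side: at B3LYP-D3(BJ)/def2-SVP, in electronic energy, the D3(BJ) dispersion term moves the barrier, counted from the minimum at the reactant end of the path, by 0.3 kcal/mol, which counts as about the same. The end-to-end value here is a reaction energy in electronic energy between the minima at the two ends of the path at B3LYP/def2-SVP//B3LYP-D3(BJ)/def2-SVP in the gas phase that comes to 22.6 kcal/mol.

Finally the third level, different in both respects. The calculation finds a barrier in electronic energy above the minimum at the reactant end of the path at M06-2X/def2-TZVP//B3LYP-D3(BJ)/def2-SVP in the gas phase that comes to 71.8 kcal/mol, along with a reaction energy in electronic energy between the minima at the two ends of the path at M06-2X/def2-TZVP//B3LYP-D3(BJ)/def2-SVP in the gas phase that comes to 27.7 kcal/mol. As for the shift, set against B3LYP-D3(BJ)/def2-SVP, M06-2X/def2-TZVP//B3LYP-D3(BJ)/def2-SVP raises the barrier, counted from the minimum at the reactant end of the path, by 5.3 kcal/mol, both in electronic energy in the gas phase.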